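The step as drawn is `CC([C@@H](C)/N=c1\c(O)c(O)\c1=N/c1ccc(C#N)c(OC[CH:6]=[CH2:4])[c:8]1)(C)C>>Oc1c(/c(c1O)=N/c1[c:8]2c(c(C#N)cc1)OC[CH:6][CH2:4]2)=N\[C@H](C)C(C)(C)C`. In the reactant, C8 is a ring carbon with no hydrogen on it, the radical site of the aryl ring. One neighbour of C8 carries a nitrogen, which links to a four-membered ring bearing two hydroxyl groups; a second nitrogen on that ring carries a branched alkyl group. The other neighbour of C8 carries the ether oxygen of the allyl group, and the cyano group stands on the next ring carbon along. In the allyl group, C4 is the methylene end of the alkene, and C6 is the inner alkene carbon, linked through a methylene to the oxygen.

What happens here is a closure of a six-membered ring by an aryl radical on an allyl group. In the product, C4 is bonded to C8 and the radical site is C6. C4-C8 forms, and C4-C6 drops to a single bond.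

How close do C4 and C8 come at the transition state, and how long is the alkene bond there? The computation shows C4-C8 at 2.33 Å at the saddle point, alongside C4-C6 measuring 1.34 Å at the saddle. For the intact alkene there is C4-C6 measuring 1.32 Å at the reactant end. The closed ring carries C4-C8 of length 1.51 Å at the end of the path and C4-C6 measuring 1.48 Å at the product end.

Now the energies. For these, counting starts at the minimum on the reactant side, in gas-phase electronic energy. Behind both energies and geometries stands the neural network potential OrbMol v2. How high is the climb? The computation gives a barrier that comes to 6.5 kcal/mol. And what is the balance of the whole step? For that there is a reaction energy that comes to -41.9 kcal/mol between the minima at either end. The barrier is that of one starting conformer. The potential stands in for ωB97M-V with def2-TZVPD.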